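Start with the groups on the reacting atoms, and read them off this drawing: `O=[c:1]1[o:8][n:9][c:6](-[c:2]2ccc(-c3ccncc3)nc2)[o:7]1>>O=[C:1]=[O:8].c1cc(-c2cc[c:2]([N:9]=[C:6]=[O:7])cn2)ccn1`. As drawn, from left to right, this step is a loss of carbon dioxide from a dioxazolone to an isocyanate (the Lossen type). What do you find on the left? You find one molecule, built on a five-membered ring. Walking round it from C1, you meet O8, N9, C6 and O7. C1 bears a carbonyl oxygen outside the ring, and C6 bears a pyridine ring, attached through C2. Where is the nitrogen of that pyridine? One carbon separates it from C2. Para to C2 stands a second pyridine ring, attached by the carbon para to its own nitrogen. Neither of the two carbons flanking C2 has a substituent: each carries one hydrogen. None of the reacting atoms carries a hydrogen, and you see no formal charge on either side.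

And on the right? You find two molecules. One is carbon dioxide, made of C1, O8 and the carbonyl oxygen. The other is the isocyanate, in which C2 carries a chain of N9, C6 and O7. Which bond is new? C2-N9 forms. Which are gone? Three bonds break: C2-C6, N9-O8 and C1-O7. What becomes of the oxygens that stay bonded? C6-O7 rises to a double bond, and O8-C1 rises to a double bond as well.

Each reaction energy is the difference between the separate, relaxed molecules of the two sides: what the product side has, less what the reactant side has; the class is one in which one molecule becomes two; energies, geometries and harmonic frequencies alike come from B3LYP-D3(BJ)/def2-SVP, gas phase. For this step the calculation gives a reaction energy of -42.2 kcal/mol in electronic energy and of -44.8 kcal/mol with zero-point energy: its correction is -2.6 kcal/mol. Zero-point energy is what vibrations hold even at absolute zero; one molecule ends as two, so some vibrations have turned into free motion, and the product side holds less zero-point energy. Taking every class together, over 8,144 computed steps in which one molecule becomes two, none larger than 24 non-hydrogen atoms, -3.8 kcal/mol is the median correction, and from -5.0 kcal/mol to -2.4 kcal/mol lie four in five; without a class to go by, the estimate is the electronic reaction energy less 3.8 kcal/mol, give or take 1.4 kcal/mol. The 256 steps counted for this class have their median correction at -2.6 kcal/mol, and four in five of the corrections lie between -2.8 kcal/mol and -2.5 kcal/mol; the step told here stands inside that range. Knowing the class sharpens the estimate: take 2.6 kcal/mol off the electronic reaction energy of a further step to reach the one with zero-point energy, margin 0.2 kcal/mol, that range's farthest reach from its median; it is the correction's spread that the margin measures: how accurate the reaction energy is at this level is another matter. For this step the count of molecules alone leads to -46.0 kcal/mol, the calculation to -44.8 kcal/mol: a gap of 1.2 kcal/mol, inside the count's margin of 1.4 kcal/mol. The class's rule on this step: -42.2 kcal/mol less 2.6 kcal/mol gives -44.8 kcal/mol, which is the computed value to the tenth; the nearer estimate is the class's.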